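`[O:2]=[C:5]1[O:4][C@H:7]2[CH2:3][C@@H:6]12`

Three bonds have to break in this step: C5-C6, C7-C3 and C5-O4. In the reactant `[O:2]=[C:5]1[O:4][C@H:7]2[CH2:3][C@@H:6]12` a three-membered ring of C3, C6 and C7 shares the C6-C7 edge with a four-membered ring of C5, O4, C7 and C6, and the carbonyl oxygen O2 sits on C5. Once C5-C6 breaks and C5-O4 breaks, C5 keeps O2 alone and departs as `[C-]#[O+]`, with C5-O2 rising to a triple bond. Once C7-C3 breaks, the three-membered ring is opened and the chain from O4 through C7 and C6 to C3 remains. In that chain C3-C6 rises to a double bond and O4-C7 rises to a double bond, which gives `C=CC=O`. At the saddle point five of the six labelled atoms form a ring, and one of the changing bonds lies outside it.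

The saddle point and the minima on both sides of it were optimised at B3LYP-D3(BJ)/def2-SVP, and the other levels were applied as single points on those structures. What is open is a matter of numbers. How high is the barrier for losing three bonds in the same step? By how much does that number differ between the levels applied to this one saddle point? As a convention for what comes next, energies are given in electronic energy at B3LYP-D3(BJ)/def2-SVP in the gas phase, unless something else is named, and a barrier is counted from the minimum at the reactant end of the path.

The shifts are taken up ahead of the absolute values. Set against B3LYP-D3(BJ)/def2-SVP, M06-2X/def2-TZVP//B3LYP-D3(BJ)/def2-SVP raises the barrier, counted from the minimum at the reactant end of the path, by 9.1 kcal/mol, both in electronic energy in the gas phase. For the remaining level, set against B3LYP-D3(BJ)/def2-SVP, ωB97M-V/def2-TZVP//B3LYP-D3(BJ)/def2-SVP raises the barrier, counted from the minimum at the reactant end of the path, by 6.5 kcal/mol, both in electronic energy in the gas phase.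

The barriers themselves come in the same order of levels: keeping the structures of the saddle point and of the minima on both sides as B3LYP-D3(BJ)/def2-SVP gave them, the barrier in electronic energy above the minimum at the reactant end of the path in the gas phase is 56.1 kcal/mol at B3LYP-D3(BJ)/def2-SVP, 65.3 kcal/mol at M06-2X/def2-TZVP and 62.6 kcal/mol at ωB97M-V/def2-TZVP.

The energy balance between the two ends of the path is a separate question. The geometry's own level yields a reaction energy of -5.7 kcal/mol in electronic energy between the minima at the two ends of the path at B3LYP-D3(BJ)/def2-SVP in the gas phase. The next level in the order returns a reaction energy of -4.1 kcal/mol in electronic energy between the minima at the two ends of the path at M06-2X/def2-TZVP//B3LYP-D3(BJ)/def2-SVP in the gas phase. The remaining single points come out at a reaction energy of -6.4 kcal/mol in electronic energy between the minima at the two ends of the path at ωB97M-V/def2-TZVP//B3LYP-D3(BJ)/def2-SVP in the gas phase.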